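How high is the barrier for the step drawn here, in which a furan on a pyrimidinone meets a rhodium centre?

`[Rh+2:4]<-1<-2<-3<-4([O:3]C(C)=[O:6])(<-[cH]5[cH]4[cH-]1[cH]2[cH]35)<-[n:2]1c(NN)n(C)c(c(C#N)c1-c1[cH:1]cco1)=O>>[Rh+2:4]<-1<-2<-3<-4<-5([c:1]6ccoc6-c6c(c(n(c(NN)[n:2]16)C)=O)C#N)(<-[cH]1[cH]5[cH-]4[cH]2[cH]31)<-[O:3]=C([OH:6])C`

Both energies and geometries are those of OrbMol v2 (a neural network potential). The organic ligand is a six-membered pyrimidinone ring carrying a hydrazinyl group, a methyl on its second ring nitrogen, a ring carbonyl and a cyano group. Ring nitrogen N2 is the atom that lends electrons to Rh4. On the ring carbon beside N2 hangs a furan, attached through the carbon next to the furan oxygen, and C1 is the furan carbon beside that attachment, bearing H1. In the starting complex Rh4 holds cyclopentadienyl and acetate. O3 is the atom on the metal, and O6 stands at the far end of that group.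

What happens here is a carbon-hydrogen cleavage at rhodium in which a bound carboxylate takes the hydrogen. By the drawing, Rh4-C1 and H1-O6 form, and C1-H1 breaks. At the end the group on O3 has become acetic acid, held on Rh4 through its carbonyl oxygen, and a five-membered ring runs through Rh4, C1, the furan carbon, the pyrimidinone carbon and N2.

The drawing fixes the connections and leaves the geometry open. Does C1 already stand near the metal before the step begins? Along what path does H1 cross from C1 to O6? Does the hold of N2 on Rh4 stay in place, and does acetate loosen its hold through O3 as O6 reaches for the hydrogen?

At the start C1 is within reach of Rh4, a contact that is not drawn. Rh4-C1 passes from 2.46 Å through 2.17 Å in the transition state to 2.00 Å. C1-H1 goes from 1.08 Å at the start to 1.31 Å in the transition structure. H1-O6 moves from 1.31 Å in the transition state to 0.98 Å at the end. At the saddle point the angle C1-H1-O6 comes to 174°. Rh4-N2 is 2.17 Å at the start, 2.19 Å at the saddle point and 2.20 Å at the end. At the saddle point Rh4-O3 is 2.10 Å; it is 2.05 Å at the start and 2.16 Å at the end. The angle O3-Rh4-C1 is 97° at the transition state. The angle N2-Rh4-C1 is 80° at the transition state and 79° at the end.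

From which form does the count begin, and does the step run downhill?

OrbMol v2 imitates ωB97M-V/def2-TZVPD, and a small network trained at this level on similar steps corrected the electronic energies. The whole is a cation with one charge, taken without a counterion. The measure is gas-phase electronic energy, from the first minimum. The step demands a climb of 12.9 kcal/mol to the saddle point. The barrier belongs to a single starting conformer. The barrier starts from the form with one free carboxylate arm, not from the chelate. The end lies 4.5 kcal/mol below the start. Zero-point energy is left out of the electronic energies, while a hydrogen moves in this step.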